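`Fc1ccccc1-c1cccc[n:5]1.[CH2:4]1[O:2][O:7]1`

The question is what barrier this step has at each level of theory, on the same geometries, and how far each barrier lies from the one at the level that optimised those geometries.

Next to the nitrogen N5 of the pyridine ring, one ring carbon bears a fluorophenyl group, whose fluorine stands on the carbon beside the link between the two rings. The other partner is a three-membered ring: the methylene carbon C4 is bonded to O2 and O7, and O2 and O7 are bonded to each other. The step as drawn is `Fc1ccccc1-c1cccc[n:5]1.[CH2:4]1[O:2][O:7]1>>Fc1ccccc1-c1cccc[n+:5]1[O-:2].[CH2:4]=[O:7]`. N5-O2 forms as a new bond. O2-O7 breaks, and O2-C4 breaks as well. O7-C4 rises to a double bond. On the right, O2 is bonded to N5 and bears a formal negative charge, and N5 bears a formal positive charge.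

As drawn, from left to right, this step is an oxidation of a pyridine at nitrogen to its N-oxide by a dioxirane.

The saddle point and the minima on both sides were optimised at B3LYP-D3(BJ)/def2-SVP, and every other level is a single point on those geometries. What barrier does each level give for this saddle point? How far does each barrier lie from that of the optimisation level?

In what follows, energies are given in electronic energy at B3LYP-D3(BJ)/def2-SVP in the gas phase and a barrier is counted from the separated molecules, unless something else is named. The optimisation level itself comes out with a barrier that comes to 9.2 kcal/mol in electronic energy above the separated molecules at B3LYP-D3(BJ)/def2-SVP in the gas phase. The next single point gives a barrier that comes to 8.9 kcal/mol in electronic energy above the separated molecules at B3LYP-D3(BJ)/6-31G(d)//B3LYP-D3(BJ)/def2-SVP in the gas phase. Then comes a barrier that comes to 14.1 kcal/mol in electronic energy above the separated molecules at PBE0-D3(BJ)/def2-TZVP//B3LYP-D3(BJ)/def2-SVP in the gas phase. The calculation continues with a barrier that comes to 14.7 kcal/mol in electronic energy above the separated molecules at ωB97X-D/6-311+G(d,p)//B3LYP-D3(BJ)/def2-SVP in the gas phase. A further single point yields a barrier that comes to 22.8 kcal/mol in electronic energy above the separated molecules at M06-2X/6-31G(d)//B3LYP-D3(BJ)/def2-SVP in the gas phase. The series closes with a barrier that comes to 19.7 kcal/mol in electronic energy above the separated molecules at M06-2X/6-311+G(d,p)//B3LYP-D3(BJ)/def2-SVP in the gas phase.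

What energy separates the two sides of the step? The optimisation level assigns it a -32.1 kcal/mol reaction energy in electronic energy between the separate, relaxed molecules of the two sides at B3LYP-D3(BJ)/def2-SVP in the gas phase. Beside it stands a -28.0 kcal/mol reaction energy in electronic energy between the separate, relaxed molecules of the two sides at B3LYP-D3(BJ)/6-31G(d)//B3LYP-D3(BJ)/def2-SVP in the gas phase. The next entry in the series is a -28.3 kcal/mol reaction energy in electronic energy between the separate, relaxed molecules of the two sides at PBE0-D3(BJ)/def2-TZVP//B3LYP-D3(BJ)/def2-SVP in the gas phase. Then the calculation has a -30.0 kcal/mol reaction energy in electronic energy between the separate, relaxed molecules of the two sides at ωB97X-D/6-311+G(d,p)//B3LYP-D3(BJ)/def2-SVP in the gas phase. After that comes a -22.7 kcal/mol reaction energy in electronic energy between the separate, relaxed molecules of the two sides at M06-2X/6-31G(d)//B3LYP-D3(BJ)/def2-SVP in the gas phase. The series of reaction energies closes with a -26.9 kcal/mol reaction energy in electronic energy between the separate, relaxed molecules of the two sides at M06-2X/6-311+G(d,p)//B3LYP-D3(BJ)/def2-SVP in the gas phase.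

Now the shifts of the barrier, in the same order of levels. To begin with, set against B3LYP-D3(BJ)/def2-SVP, B3LYP-D3(BJ)/6-31G(d)//B3LYP-D3(BJ)/def2-SVP moves the barrier, counted from the separated molecules, by 0.3 kcal/mol: the two values count as about the same; both barriers are in electronic energy in the gas phase. Next, set against B3LYP-D3(BJ)/def2-SVP, PBE0-D3(BJ)/def2-TZVP//B3LYP-D3(BJ)/def2-SVP raises the barrier, counted from the separated molecules, by 4.9 kcal/mol; both barriers are in electronic energy in the gas phase. Then, set against B3LYP-D3(BJ)/def2-SVP, ωB97X-D/6-311+G(d,p)//B3LYP-D3(BJ)/def2-SVP raises the barrier, counted from the separated molecules, by 5.5 kcal/mol; both barriers are in electronic energy in the gas phase. For the following single point, set against B3LYP-D3(BJ)/def2-SVP, M06-2X/6-31G(d)//B3LYP-D3(BJ)/def2-SVP raises the barrier, counted from the separated molecules, by 13.6 kcal/mol; both barriers are in electronic energy in the gas phase. Finally, set against B3LYP-D3(BJ)/def2-SVP, M06-2X/6-311+G(d,p)//B3LYP-D3(BJ)/def2-SVP raises the barrier, counted from the separated molecules, by 10.5 kcal/mol; both barriers are in electronic energy in the gas phase.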